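`Clc1cccc(-c2cc[c:1]([N:5]=[N+:8]=[N-:9])[n:7]c2)c1`

The bonds at stake are N7-N9, C1-N5 and N8-N9, and all three can be found in the reaction as drawn: `Clc1cccc(-c2cc[c:1]([N:5]=[N+:8]=[N-:9])[n:7]c2)c1>>Clc1cccc(-c2cc[c:1]3[n:5][n:8][n:9][n:7]3c2)c1`. The step drawn here, read from left to right, is an azide-tetrazole ring closure.

Take the left side. The reactant is a pyridine with N7 as its ring nitrogen. C1 is the ring carbon right beside N7, and it carries the azide group, a chain of three nitrogens: N5 is attached to C1, N8 is the middle atom and N9 is the end atom. As drawn, N8 has a formal plus charge and N9 a formal minus charge. The other ring neighbour of C1 is a carbon with a hydrogen on it. The other ring neighbour of N7 is also a carbon with a hydrogen on it, and the next carbon round the ring carries the aryl substituent, a phenyl ring with chlorine meta to the link. That substituted carbon stands para to C1, and one ring carbon lies between it and N7. The atoms next to the reacting centres therefore bear hydrogen, and the chlorophenyl group is one ring position further out.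

Now the right side. The step takes one molecule to one molecule, with no partner and nothing lost. The one new bond is N7-N9: the end nitrogen of the chain closes onto the ring nitrogen, and N7 now has three neighbours where it had two. Nothing breaks in the drawing, and every pair of atoms bonded on the left stays bonded on the right. C1-N5, drawn single on the left, gains double-bond character. N8-N9 joins the same two atoms on both sides and now lies inside the new ring. That ring is five-membered, made of C1, N5, N8, N9 and N7, one carbon and four nitrogens, and it shares C1 and N7 with the six-membered ring. The formal charges of the azide group are gone from the product as drawn. The chlorophenyl group stays on the same carbon throughout.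

Energies are electronic, at B3LYP-D3(BJ)/def2-SVP in the gas phase, counted from the minimum at the reactant end of the path; how far a bond has come means the share made of its change in Wiberg bond order between the path's two ends. 20.8 kcal/mol up to the saddle point, +1.9 kcal/mol from end to end of the path. The saddle point in numbers: N7-N9 1.97 Å (bond order 0.45). The 382 steps of its class, computed alike, have a median of 36% for how far the forming bond has come at the saddle point, and eight of ten lie between 23% and 39%; here it is 37%: this step lies inside that span. These steps split at their median reaction energy, +0.9 kcal/mol: the half with the lower reaction energies has its saddle points at a median of 25%, the other half at 38%: in this class the bonds have come less far at the saddle points of the steps with the lower reaction energies; this step is of the half with the higher reaction energies. Three classes computed alike, in the order of their median reaction energies, each with that median and with the median of how far the bonds have come at its saddle points: 274 steps of the kind a retro-Diels-Alder loss of dinitrogen from a 3,6-dihydropyridazine to a diene: -31.5 kcal/mol, 38%; 54 steps of the kind a ring closure of an alpha-diazoimine to a 1,2,3-triazole: -22.4 kcal/mol, 20%; this step's own class, 382 steps: +0.9 kcal/mol, 36%. With the geometries unchanged, a better level, ωB97M-V/def2-TZVP, gives this step a reaction energy of -4.0 kcal/mol. In electronic energy the step is therefore downhill, not uphill. At ωB97M-V/def2-TZVP the median reaction energy for this step's class would be about -5 kcal/mol in place of +0.9 kcal/mol, so over half of the steps counted for it are downhill, not uphill.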